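In `CCC[C:7](=[O:1])[N:2](C)[Si:8](C)(C)C>>CCC/[C:7]([O:1][Si:8](C)(C)C)=[N:2]\C`, Si8-O1 forms. Si8-N2 breaks in the same step. As drawn, from left to right, this step is a 1,3-shift of a silyl group from nitrogen to oxygen.

The molecule on the left is an amide. C7 is its carbonyl carbon, joined by a double bond to O1 and by a single bond to N2. N2 is a tertiary nitrogen, and its three neighbours are C7, a methyl group and Si8. Si8 is the silicon of a trimethylsilyl group, with three methyl groups and N2 as its four neighbours. C7 carries an unbranched propyl chain as its third substituent, and the chain is attached through a methylene carbon. O1 has C7 as its sole neighbour.

The molecule on the right is an isomer of the one on the left, and neither bears a formal charge. Si8 is now attached to O1 in the place of N2. O1 is joined by single bonds to C7 and Si8. N2 has two neighbours, C7 and its methyl group, and its link to C7 is a double bond.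

The exchange at silicon is only part of the change, for in the same step N2-C7 rises to a double bond and C7-O1 drops to a single bond. The four reacting atoms are therefore Si8, O1, N2 and C7, and none of them bears a hydrogen. O1 and N2 are each bonded to C7 on both sides of the arrow, so the silicon passes from one end of that three-atom unit to the other. Counting neighbours gives the same account: O1 goes from one to two, N2 goes from three to two, while C7 has three on both sides and Si8 has four. The three methyl groups on Si8, the methyl group on N2 and the propyl chain on C7 all stay attached to the same atoms on both sides of the arrow.

Energies are electronic, at B3LYP-D3(BJ)/def2-SVP in the gas phase, counted from the minimum at the reactant end of the path; how far a bond has come means the share made of its change in Wiberg bond order between the path's two ends. The step has a barrier of 17.8 kcal/mol and a reaction energy of +4.2 kcal/mol. The saddle point has Si8-O1 at 1.98 Å (bond order 0.42) and Si8-N2 at 2.05 Å (bond order 0.45). 50%: so far, on the mean, the two forming and breaking bonds have come at the saddle point; over 46 steps of the class, computed alike, the median is 51%, and the middle eight tenths run from 48% to 55%: this step lies inside that span. Of these steps the half with a reaction energy of +9.2 kcal/mol or under has its saddle points at a median of 49%, the other half at 53%: in this class the bonds have come less far at the saddle points of the less uphill steps; this step is of the less uphill half. Three classes computed alike, in the order of their median reaction energies, each with that median and with the median of how far the bonds have come at its saddle points: a Curtius rearrangement, 165 steps: -47.7 kcal/mol, 35%; a [3,3]-sigmatropic rearrangement of an allylic cyanate or thiocyanate to an isocyanate or isothiocyanate, 162 steps: -29.8 kcal/mol, 38%; this step's class, 46 steps: +9.2 kcal/mol, 51%. At the more reliable ωB97M-V/def2-TZVP the median reaction energy for the Curtius rearrangement would be about -56 kcal/mol in place of -47.7 kcal/mol.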